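The bonds to be made and broken come straight off the drawing: `CC[CH:8](CC)[CH2:7][S@:3](C)=[O:9]>>CC[C:8](CC)=[CH2:7].C[S:3][OH:9]`. As drawn, from left to right, this step is a sulfoxide syn elimination. H8-O9 forms, while C8-H8 and C7-S3 break. The reactant is a sulfoxide: S3 carries a methyl group, O9 and the methylene carbon C7, and it is drawn with a defined configuration. C7 is joined to C8, and C8 carries two ethyl groups and H8. H8 passes from C8 to O9. C8-C7 rises to a double bond. One product is the alkene `[CH2:7]=[C:8](CC)CC`, with a methylene end at C7 and two ethyl groups on C8. The other product is `C[S:3][OH:9]`, in which S3 carries the methyl group and a single bond to O9, and O9 carries the former H8. Every barrier here is an electronic energy at B3LYP-D3(BJ)/def2-SVP; as its zero a barrier has the reactant at its lowest located minimum; no structure was relaxed in a solvent model: each such model acts on the gas-phase geometries as they are. For this step a barrier of 23.9 kcal/mol in the gas phase stands beside one of 26.9 kcal/mol in a conductor-like polarizable continuum model of acetonitrile: the change of medium shifts the barrier by +3.0 kcal/mol. With 127 steps of this class counted, eight of ten shifts lie from +0.8 kcal/mol to +3.0 kcal/mol, around a median of +2.0 kcal/mol; this step belongs to those counted and lies at the upper edge of that span. With a further step of the class in view, the barrier in the gas phase plus 2.0 kcal/mol serves as the estimate of the one in the conductor-like model of acetonitrile, in most cases within 1.2 kcal/mol, the farthest that the span runs from its median; that margin is on the change of medium alone; more than half of the median shift is margin here (1.2 kcal/mol of 2.0 kcal/mol): the direction carries to a further step, the size much less so. Taking this step as the case, 23.9 kcal/mol plus 2.0 kcal/mol is 25.9 kcal/mol; computed in the conductor-like model of acetonitrile, the barrier is 26.9 kcal/mol, a distance of 1.0 kcal/mol, inside the margin; the barrier in the gas phase, left as it is, lies 3.0 kcal/mol from the value computed in the conductor-like model of acetonitrile.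

How often such an estimate holds was counted on some computed cases of the class; for further cases it may hold less often.

With the geometries unchanged, a better level, ωB97M-V/def2-TZVP, gives this step a gas-phase barrier of 36.4 kcal/mol.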